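`C[O:2][CH2:1][NH:4][N:5](C)N`

The reactant `CN(N)[NH:4][CH2:1][O:2][CH3:8]` is an open chain. The methylene carbon C1 carries the methoxy oxygen O2 on one side and the secondary nitrogen N4 on the other. O2 bears the methyl carbon C8, and N4 is bonded to N5, a nitrogen that carries a methyl group and an amino group. Around the C1-N4 bond there are thus three heteroatoms with lone pairs, and two different exchanges of four atoms can be drawn.

Channel 1 is `CN(N)[NH:4][CH2:1][O:2][CH3:8]>>[O:2]=[CH2:1].CN(N)[NH:4][CH3:8]`. C8-N4 forms, C8-O2 breaks and C1-N4 breaks, and C1-O2 rises to a double bond. The products are `[CH2:1]=[O:2]` and `[CH3:8][NH:4]N(C)N`. The reacting atoms C8, O2, C1 and N4 form a ring of four atoms at the transition state.

Channel 2 is `C[O:2][CH2:1][NH:4][N:5](C)N>>C[O:2][NH:4][CH2:1][N:5](C)N`. C1-N5 forms and N4-O2 forms, whereas C1-O2 breaks and N5-N4 breaks. The single product is `C[O:2][NH:4][CH2:1][N:5](C)N`, an isomer of the reactant in which C1 and N4 have exchanged their neighbours. Here the ring of four atoms at the transition state consists of C1, O2, N4 and N5.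

The forecaster reasoned that both four-centre exchanges should be expensive. For channel 1 it reasoned that the nitrogen accepting the methyl group would be a strong nucleophile, and that the strong pi bond of the carbonyl product would partly pay for the bonds being broken. For channel 2 it argued that two heteroatom groups would have to bridge at once, and that the new nitrogen-oxygen bond would be weak. The forecaster thought that repulsion between the lone pairs would add to the cost of channel 2, and that no new pi bond would compensate. The forecaster expected that channel 1 would have the lower barrier.

For the energies, the level is B3LYP-D3/TZVP in the gas phase and the energies are given in electronic energy, unless something else is named; a barrier is counted from the reactant as the data set optimised it on its own. The energies are the RGD1 data set's own, at B3LYP-D3/TZVP; the set assigned each saddle point to its reaction with a trained classifier and reports no path followed from any of them at a DFT level; bond orders and charges are ours, at B3LYP-D3(BJ)/def2-SVP on the data set's geometries. On which barrier lies below the other: the blind forecast that channel 1 would have the lower barrier holds: the barrier in electronic energy at B3LYP-D3/TZVP in the gas phase (above the reactant as the data set optimised it on its own) on channel 2, 85.3 kcal/mol, is higher than that on channel 1, 69.7 kcal/mol. Channel 1 has the lower barrier of the two channels told here, and the barrier in electronic energy at B3LYP-D3/TZVP in the gas phase (above the reactant as the data set optimised it on its own) of channel 2 lies 15.6 kcal/mol above that of channel 1. As to the size of that separation, the blind forecast of 12.0 kcal/mol for the gap by which channel 1 would lie below the other, both barriers taken in electronic energy at B3LYP-D3/TZVP in the gas phase (above the reactant as the data set optimised it on its own), came out 3.6 kcal/mol too small. The two product sides can be set side by side as well: the reaction energy in electronic energy at B3LYP-D3/TZVP in the gas phase (between the molecules of the two sides, each as the data set optimised it on its own) on channel 2, 15.5 kcal/mol, is higher than that on channel 1, 12.5 kcal/mol.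

What sets the two saddle points apart is read from the bond orders, where by bond order is meant the Wiberg bond order in the IAO basis, at B3LYP-D3(BJ)/def2-SVP on the data set's geometries. In channel 1 the methyl transfer is described by two shares: C8-N4 has made 43% of its change in bond order at the transition state of channel 1, and C8-O2 has made 56% of its change in bond order. The bond that releases the carbonyl fragment has its own share: C1-N4 has made 11% of its change in bond order. C8-N4 is further along than C1-N4 at the transition state of channel 1, and C8-O2 is further along than C1-N4 at the transition state of channel 1. Over these bonds, the three forming and breaking bonds have made 37% of their change in bond order on average at the transition state of channel 1, and the transition state of channel 1 is early.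

In channel 2 the changes at the methylene carbon come out as follows: C1-O2 has made 77% of its change in bond order at the transition state of channel 2, and C1-N5 has made 64% of its change in bond order. At N4, N5-N4 has made 41% of its change in bond order, and N4-O2 has made 20% of its change in bond order. At the transition state of channel 2, C1-O2 is further along than N4-O2, and C1-N5 is further along than N4-O2 at the transition state of channel 2. Over the whole ring, the four forming and breaking bonds have made 50% of their change in bond order on average at the transition state of channel 2, and the transition state of channel 2 is central. How evenly the bonds share the change is given by one index for each saddle point: the synchronicity at the transition state of channel 1, 0.65, is smaller than that at the transition state of channel 2, 0.74.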